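Bonds to make in `CC(=O)O/[CH:6]=[CH:3]/[CH:4]=[CH:2]/C.FC(F)C[CH:8]=[O:1]>>CC(=O)O[C@@H:6]1[CH:3]=[CH:4][C@H:2](C)[O:1][C@H:8]1CC(F)F`: C6-C8 and C2-O1, the two new ones. The drawing shows no bond lost outright. C8-O1 drops to a single bond, C6-C3 drops to a single bond, C4-C2 drops to a single bond, and C3-C4 rises to a double bond. Reading the substituents off the structures: C6 carries the acetoxy group, C2 carries the methyl group, and C8 carries the difluoroethyl side chain. In the product, C6, C3, C4, C2, O1 and C8 make up a six-membered ring, with C3-C4 as its one double bond.

The step drawn here, read from left to right, is a hetero-Diels-Alder reaction of a diene with a heterodienophile.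

At the saddle point the reacting atoms form a ring of six atoms, and the shape is exo. The saddle point and the minima on both sides were optimised at B3LYP-D3(BJ)/def2-SVP, and every other level here is a single point on those geometries. So what are the open questions? How high is the barrier at each level, what does the reaction energy come to at each, and how far does each single point stand from the geometry's own level?

The setting, unless another is named: electronic energy, B3LYP-D3(BJ)/def2-SVP, the gas phase, with a barrier measured from the separated molecules.

The calculation finds for this step a barrier that comes to 17.5 kcal/mol in electronic energy above the separated molecules at B3LYP-D3(BJ)/def2-SVP in the gas phase. Same functional, other basis set: this single point shows a barrier that comes to 16.9 kcal/mol in electronic energy above the separated molecules at B3LYP-D3(BJ)/6-31G(d)//B3LYP-D3(BJ)/def2-SVP in the gas phase. With functional and basis set both changed, the next single point shows a barrier that comes to 23.1 kcal/mol in electronic energy above the separated molecules at M06-2X/def2-TZVP//B3LYP-D3(BJ)/def2-SVP in the gas phase. The remaining single point, with another functional again, shows a barrier that comes to 22.3 kcal/mol in electronic energy above the separated molecules at ωB97M-V/def2-TZVP//B3LYP-D3(BJ)/def2-SVP in the gas phase.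

Now the other end of the path. The optimised structures give a reaction energy of -27.6 kcal/mol in electronic energy between the separate, relaxed molecules of the two sides at B3LYP-D3(BJ)/def2-SVP in the gas phase. The swap of basis set gives a reaction energy of -28.0 kcal/mol in electronic energy between the separate, relaxed molecules of the two sides at B3LYP-D3(BJ)/6-31G(d)//B3LYP-D3(BJ)/def2-SVP in the gas phase. Next comes a reaction energy of -29.1 kcal/mol in electronic energy between the separate, relaxed molecules of the two sides at M06-2X/def2-TZVP//B3LYP-D3(BJ)/def2-SVP in the gas phase. The remaining single point gives a reaction energy of -30.1 kcal/mol in electronic energy between the separate, relaxed molecules of the two sides at ωB97M-V/def2-TZVP//B3LYP-D3(BJ)/def2-SVP in the gas phase.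

Back to the barrier, and how far each single point stands from the geometry's own level. Take the swap of basis set: going from B3LYP-D3(BJ)/def2-SVP to B3LYP-D3(BJ)/6-31G(d)//B3LYP-D3(BJ)/def2-SVP, in electronic energy in the gas phase, moves the barrier, counted from the separated molecules, by 0.6 kcal/mol: the two values count as about the same. Then the change of functional and basis set: going from B3LYP-D3(BJ)/def2-SVP to M06-2X/def2-TZVP//B3LYP-D3(BJ)/def2-SVP, in electronic energy in the gas phase, raises the barrier, counted from the separated molecules, by 5.6 kcal/mol. And for the remaining single point, going from B3LYP-D3(BJ)/def2-SVP to ωB97M-V/def2-TZVP//B3LYP-D3(BJ)/def2-SVP, in electronic energy in the gas phase, raises the barrier, counted from the separated molecules, by 4.8 kcal/mol.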